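`CS/[CH:6]=[CH:8]/[CH:7]=[CH2:4].CC(=O)OC[CH:2]=[O:1]`

The question is what happens to the barrier of this ring closure when the group on C2 of the aldehyde is changed from acetoxymethyl to 1,3-dioxolan-2-yl.

The structures give the starting point. The diene `[CH2:4]=[CH:7]/[CH:8]=[CH:6]/SC` carries a methylthio group on its end carbon C6, and its other end, C4, is a plain methylene. The aldehyde `CC(=O)OC[CH:2]=[O:1]` carries the acetoxymethyl group on its carbonyl carbon C2, and the aldehyde `O=CC1OCCO1` carries the 1,3-dioxolan-2-yl group on that same carbon. The step as drawn for the acetoxymethyl member is `CS/[CH:6]=[CH:8]/[CH:7]=[CH2:4].CC(=O)OC[CH:2]=[O:1]>>CS[C@H:6]1[CH:8]=[CH:7][CH2:4][O:1][C@@H:2]1COC(C)=O`. Two bonds form, C6-C2 and C4-O1, and a ring of six atoms closes. C2-O1, C6-C8 and C4-C7 drop to single bonds, and C8-C7 rises to a double bond.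

The changed group thus stands directly on an atom that forms a new bond. In the acetoxymethyl member the atom joined to C2 is a methylene carbon, and its one oxygen carries the ester group. In the 1,3-dioxolan-2-yl member the atom joined to C2 is a carbon of a five-membered ring, and it holds two oxygens.

The forecaster reasoned that two oxygens on the carbon next to C2 should pull electron density harder than a single acyloxy oxygen, which it mistakenly placed one carbon further out, though that oxygen also sits on the carbon next to C2. It reasoned that this aldehyde should then be the more electrophilic partner for attack by C6. The forecaster concluded that the 1,3-dioxolan-2-yl member would have the lower barrier, and it guessed a definite size for the gap.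

The setting, unless another is named: electronic energy, ωB97M-V/def2-TZVP//B3LYP-D3(BJ)/def2-SVP, the gas phase, with a barrier measured from the separated molecules. On the direction of the effect, the blind forecast that the 1,3-dioxolan-2-yl member would have the lower barrier holds: the barrier in electronic energy above the separated molecules at ωB97M-V/def2-TZVP//B3LYP-D3(BJ)/def2-SVP in the gas phase for the 1,3-dioxolan-2-yl member, 20.5 kcal/mol, is lower than that for the acetoxymethyl member, 25.5 kcal/mol. The blind forecast of 1.5 kcal/mol for the gap by which the 1,3-dioxolan-2-yl member would lie below the other, both barriers taken in electronic energy above the separated molecules at ωB97M-V/def2-TZVP//B3LYP-D3(BJ)/def2-SVP in the gas phase, came out 3.5 kcal/mol too small. Going from one member to the other, the barrier in electronic energy above the separated molecules at ωB97M-V/def2-TZVP//B3LYP-D3(BJ)/def2-SVP in the gas phase of the 1,3-dioxolan-2-yl member lies 5.0 kcal/mol below that of the acetoxymethyl member.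

The transition states are the place to look now. In each member the reacting atoms form a ring of six atoms at an exo transition state. The bond to ask about next is C6-C2, which forms at the atom carrying the changed group. Then comes C4-O1, which joins the carbonyl oxygen to the methylene end of the diene. How long is each of these bonds at the transition state, and how far has each come? Bond orders are Wiberg bond orders in the IAO basis, at B3LYP-D3(BJ)/def2-SVP. The two members are about the same in the C6-C2 distance, the C4-O1 distance, the share of its change in bond order that C6-C2 has made and the share of its change in bond order that C4-O1 has made, all at the transition state. As for the place of the saddle point on the path, the transition state is central in both members.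

Where does the step end? The two members arrive at `CS[C@H:6]1[CH:8]=[CH:7][CH2:4][O:1][C@@H:2]1COC(C)=O` and `CS[C@@H:6]1[CH:8]=[CH:7][CH2:4][O:1][C@H:2]1C1OCCO1`, each with the methylthio group on C6 and the changed group on C2. For the step as a whole, the reaction energy in electronic energy between the separate, relaxed molecules of the two sides at ωB97M-V/def2-TZVP//B3LYP-D3(BJ)/def2-SVP in the gas phase for the acetoxymethyl member, -27.5 kcal/mol, is higher than that for the 1,3-dioxolan-2-yl member, -30.7 kcal/mol. Finally, the barrier in electronic energy above the separated molecules at B3LYP-D3(BJ)/def2-SVP in the gas phase for the 1,3-dioxolan-2-yl member, 13.4 kcal/mol, is lower than that for the acetoxymethyl member, 17.9 kcal/mol.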